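As drawn, `C/[N:4]=[C:9](/[N:5]=[N+:6]=[N-:8])c1ccc(-c2ccc(Br)cc2)cc1` has a methyl group on N4 and an aryl group on C9, and these are the only carbon groups attached to the labelled atoms. N4 and C9 are joined by a double bond. C9 also carries the azide group through N5, and that group runs on through N6 to the terminal nitrogen N8. N5, N6 and N8 bear no other group. The formal charges of the reactant lie within the azide group, positive on N6 and negative on N8.

The aryl group on C9 is a biphenyl unit. The benzene ring bonded to C9 carries a second benzene ring in its para position, and this second ring has a bromine atom para to the bond that links the two rings. Neither ring holds a labelled atom.

The labelled atoms form an open chain in the order N4, C9, N5, N6, N8, so joining its two ends closes a ring of five atoms. The change is an isomerisation within one molecule: no atom is gained or lost. In this step N4-N8 forms, C9-N5 gains double-bond character and N4-C9 drops to a single bond.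

The product, `C[n:4]1[n:8][n:6][n:5][c:9]1-c1ccc(-c2ccc(Br)cc2)cc1`, is a tetrazole, a five-membered ring of four nitrogen atoms and one carbon atom, drawn with no formal charges. Around the ring the atoms run N4, N8, N6, N5, C9. The methyl group stays on N4, now a ring nitrogen bonded to both N8 and C9. The biphenyl unit stays on C9, the ring carbon between N4 and N5, with its bromine atom in the same para position on the outer ring. N5, N6 and N8 are ring nitrogens that bear no group.

As drawn, this reaction is an azide-tetrazole ring closure; a card of that class is counted over 32 such reactions that we have computed ourselves, each with a path that joins its two ends; all of them start from an N-methylbenzimidoyl azide with a group in the para position. At ωB97M-V/def2-TZVP//B3LYP-D3(BJ)/def2-SVP in the gas phase, all energies are electronic; a barrier counts from the minimum at the reactant end of the path. On the card the middle eight tenths of the barriers run from 13.7 kcal/mol to 13.9 kcal/mol, around a median of 13.8 kcal/mol. As an estimate for a member left out, the median of the others has a mean absolute error of 0.1 kcal/mol; for 100% of the members it lies within two kcal/mol. Left out in its turn, this reaction is given 13.8 kcal/mol. The calculation gives a barrier of 13.8 kcal/mol. That lies at the lower edge of the span of the card's middle eight tenths. The estimate came out exactly right, to the tenth; the card's mean error is 0.1 kcal/mol. At the saddle point, for N4-N8 eight of ten of the card's reactions have 2.19 Å to 2.20 Å, the card estimates 2.20 Å, and the calculation gives 2.20 Å. Judged by how far the bond changes have come, the transition state is early.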